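The forecaster thought about how the two molecules in this drawing should pair up: `Cl[C:1](=[CH2:4])[CH:6]=[O:8].C/[CH:2]=[CH:5]/Sc1ccccc1>>C[C@@H:2]1[CH2:4][C:1](Cl)=[CH:6][O:8][C@H:5]1Sc1ccccc1`. The step drawn here, read from left to right, is a hetero-Diels-Alder reaction of a heterodiene with an alkene. The donor group on the alkene sits under the heterodiene's two inner atoms, and the group on the alkene's other carbon points away from them. Of the two reactants, partner A is `[CH2:4]=[C:1](Cl)[CH:6]=[O:8]`, which bears C1, C4, C6 and O8, and partner B is `C/[CH:2]=[CH:5]/Sc1ccccc1`, which bears C2 and C5. Partner A carries a chlorine on C1, a terminal methylene carbon C4 and the aldehyde group C6 with its oxygen O8. Partner B carries a methyl group on C2 and a phenylthio group on C5. Reading the drawn structures, C4-C2 and O8-C5 are the two new bonds, C1-C6 rises to a double bond, and C4-C1, C6-O8 and C2-C5 each drop to a single bond. A six-membered ring closes, holding C1, C4, C2, C5, O8 and C6, with chlorine still on C1 and both oxygen and sulfur on C5.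

The forecaster reasoned that the carbonyl oxygen and the chlorine on C1 would leave partner A electron-poor. The forecaster reasoned that the sulfur on C5 would make partner B electron-rich, with its nucleophilic character concentrated at C2. From that polarity C2 should attack the terminal carbon C4, and C5 should become electron-deficient with support from the adjacent sulfur lone pair. O8 should then close onto C5. The forecaster pictured the C4-C2 bond well advanced at the transition state, while the O8-C5 bond would stay long, a contact of electrostatic kind between the oxygen and a sulfur-stabilized cationic carbon. The forecaster judged the pairing of the sulfur donor with the chloro and formyl acceptors to be good, and it judged that the methyl group on C2 would add some cost where the advanced bond would form. From these two points the forecaster inferred a figure for the electronic barrier above the separated molecules. The forecaster concluded that the transition state would sit early on the path.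

The search ends at a saddle point with a single imaginary frequency of 348i cm-1. The reacting atoms at this saddle point form a ring of six atoms in an exo arrangement. On the carbon-carbon side, the optimised structure has C4-C2 at 1.86 Å at the transition state. The forecast of 2.15 Å for C4-C2 came out 0.29 Å too long. On the oxygen side, the same structure has O8-C5 at 2.87 Å. The forecast of 2.70 Å for O8-C5 came out 0.17 Å too short. The finished ring has C4-C2 at 1.54 Å at the product end of the path and O8-C5 at 1.43 Å.

On how far each bond has come, the charges are IAO charges and the bond orders are of Wiberg's kind, in the IAO basis, at B3LYP-D3(BJ)/def2-SVP. The saddle point carries C4-C2 with a bond order of 0.59 at the transition state and O8-C5 with a bond order of 0.09. Partner A's frame shows C1-C6 with a bond order of 1.26, C4-C1 with a bond order of 1.31 and C6-O8 with a bond order of 1.60. Partner B's pair of alkene carbons shows C2-C5 with a bond order of 1.35. C4-C2 has covered 59% of the way to its product bond order, and O8-C5 has covered 10% of the way to its product bond order. On average the two forming bonds stand at 35% of their change in bond order. The blind forecast that the transition state would be early holds: the transition state is early. In the imaginary mode, C4-C2 makes up 96% of the stretching of the two forming bonds in the imaginary mode. Along the path C4-C2 changes before O8-C5.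

Turning to the energies, unless the sentence names something else, read every energy as electronic energy at ωB97M-V/def2-TZVP on geometries from B3LYP-D3(BJ)/def2-SVP in the gas phase and every barrier as measured from the separated molecules. A split into distortion and interaction is available: the 16.3 kcal/mol of electronic energy to distort partner A, the 16.1 kcal/mol of electronic energy to distort partner B and the electronic interaction energy of -25.0 kcal/mol between them add up to the barrier of 7.4 kcal/mol in electronic energy above the separated molecules at B3LYP-D3(BJ)/def2-SVP in the gas phase. For the two sides of the reaction, the calculation gives a reaction energy of -32.3 kcal/mol between the separate, relaxed molecules of the two sides, in electronic energy at ωB97M-V/def2-TZVP//B3LYP-D3(BJ)/def2-SVP in the gas phase. Finally, level after level on the same structures (the saddle point and the minima on both sides, from B3LYP-D3(BJ)/def2-SVP), the barrier in electronic energy above the separated molecules in the gas phase reads 7.4 kcal/mol at B3LYP-D3(BJ)/def2-SVP, 11.2 kcal/mol at B3LYP-D3(BJ)/def2-TZVP, 12.9 kcal/mol at M06-2X/6-31G(d), 8.2 kcal/mol at PBE0-D3(BJ)/def2-TZVP and 16.2 kcal/mol at ωB97M-V/def2-TZVP. The blind forecast of 17.0 kcal/mol for the barrier in electronic energy above the separated molecules at ωB97M-V/def2-TZVP//B3LYP-D3(BJ)/def2-SVP in the gas phase came out 0.8 kcal/mol too high, which counts as a hit.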